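`N[C:8](O)=[O:4].C=[C:7](C)[C:1](C)=O`

On the drawing, C8 of carbamic acid carries an amino group, a hydroxyl group and the doubly bonded oxygen O4, while the ketone has a methyl group and a carbonyl oxygen on C1, and a methyl group and a methylene end on the neighbouring carbon C7: `N[C:8](O)=[O:4].C=[C:7](C)[C:1](C)=O>>C=[C:7](C)[C@@:8](N)(O)[O:4][C:1](C)=O`.

The steps classed with this one are steps that start from two molecules, taken from a public data set and computed anew; they share one pattern of bonds with it: a carbon-carbon bond forms, a carbon-oxygen bond forms, a carbon-carbon bond breaks and a carbon-oxygen double bond becomes a single bond. Of a structure only the changing bonds, and which of them have an atom in common, decide on membership; 10 non-hydrogen atoms is the largest member's size.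

Carbamic acid offers the double bond between C8 and O4. The ketone is an enone: the alkene carbon C7 is tied to the carbonyl carbon C1 by a single bond. C1-C7 breaks, parting an acetyl unit around C1 from an alkenyl unit around C7. C7-C8 forms, and the alkenyl unit is then bonded to the carbon of the acid. C1-O4 forms, and the acetyl unit is then bonded to the oxygen of the acid. C8-O4 drops to a single bond. The reacting atoms form a ring of four atoms at the saddle point: C1 and C7 from the ketone, C8 and O4 from the acid. In the product, `C=[C:7](C)[C@@:8](N)(O)[O:4][C:1](C)=O`, C8 is a saturated carbon with four different substituents: the amino group, the hydroxyl group, the alkenyl unit through C7 and the acetyl unit through O4. The drawing gives this carbon one configuration. O4 is now the single-bonded oxygen of an acetate ester.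

On geometries from B3LYP-D3(BJ)/def2-SVP throughout: electronic energies in the gas phase, with barriers from the separated molecules. 78.0 kcal/mol at M06-2X/def2-TZVP, 77.9 kcal/mol at ωB97M-V/def2-TZVP: this step's barrier moves by -0.1 kcal/mol between the two. Its class, 73 steps computed alike, has a median of +0.9 kcal/mol for that change, with eight of ten from -0.5 kcal/mol to +1.5 kcal/mol: this step lies inside that span. The class's median move, +0.9 kcal/mol, is smaller than the allowance, so it is the allowance that counts; what carries over to a next step computed alike is the barrier at M06-2X/def2-TZVP plus the class's median, with an allowance of 1.4 kcal/mol, as an estimate of the barrier at ωB97M-V/def2-TZVP: of the steps counted, eight of ten or more bear that out. If nothing is added, this step's barrier at M06-2X/def2-TZVP is 0.1 kcal/mol off the one at ωB97M-V/def2-TZVP; with the median added the sum reads 78.9 kcal/mol and misses by 1.0 kcal/mol: within the allowance; here the barrier at M06-2X/def2-TZVP taken as it is lies nearer than the sum. This step is itself among the 73 steps counted.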